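The bonds to be made in `CC(=O)[C:2]#[N+:8][O-:4].CC(C)[C:1]#[CH:5]>>CC(=O)[c:2]1[n:8][o:4][c:1](C(C)C)[cH:5]1` are C2-C5 and O4-C1, and none has to break.

The step drawn here, read from left to right, is a 1,3-dipolar cycloaddition of a nitrile oxide to an alkyne.

What does each partner bring? The nitrile oxide is `CC(=O)[C:2]#[N+:8][O-:4]`. Its reacting chain runs from C2 through N8 to O4. C2 and N8 are joined by a triple bond, and N8 and O4 by a single bond. N8 carries the formal positive charge and O4 the formal negative charge. The alkyne is `[CH:5]#[C:1]C(C)C`, with a triple bond joining C1 and C5.

What sits at the reacting atoms? C2 bears an acetyl group, attached through its carbonyl carbon. O4 is a terminal atom with no other substituent, and N8 has none either. C1 bears an isopropyl group, attached through its tertiary carbon, and C5 bears one hydrogen.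

Which end of the alkyne goes to which end of the nitrile oxide? C5, the end with the hydrogen, is the partner of C2. C1, the end with the isopropyl group, is the partner of O4.

What becomes of the bonds already drawn? C2-N8 and C5-C1, both triple in the reactants, are drawn as ring bonds in the product. N8-O4 is drawn as a single bond on both sides.

What is new in the product? `CC(=O)[c:2]1[cH:5][c:1](C(C)C)[o:4][n:8]1` has a five-membered ring of C2, N8, O4, C1 and C5, with no formal charge on N8 or O4. The acetyl group stands on C2, the isopropyl group on C1, and the hydrogen on C5.

Gas phase, electronic energies, barriers from the separated molecules; the geometries come from B3LYP-D3(BJ)/def2-SVP. The barrier of this step: 4.1 kcal/mol at B3LYP-D3(BJ)/def2-SVP; 6.8 kcal/mol at B3LYP-D3(BJ)/def2-TZVP; the move, +2.7 kcal/mol. Eight of ten of the 107 steps of its class computed alike show a move between +2.2 kcal/mol and +3.7 kcal/mol, with a median of +2.8 kcal/mol: this step lies inside that span. For a next step of this class computed alike: add the class's median to the barrier at B3LYP-D3(BJ)/def2-SVP and allow for 0.9 kcal/mol: so near the sum came to the barrier at B3LYP-D3(BJ)/def2-TZVP in eight of ten or more of these steps. For this step too the sum came within the allowance: 6.9 kcal/mol, 0.1 kcal/mol from its barrier at B3LYP-D3(BJ)/def2-TZVP.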